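`C[c:7]1[n:6][n:4][cH:5][n:3][n:1]1.CC(=O)N(C)[C:9](C)=[CH2:11]`

What happens to the barrier of this ring addition when a methyl group on the alkene carbon C9 is replaced by an acetyl(methyl)amino group?

Begin with the drawing. The acetyl(methyl)amino member reacts like this: `C[c:7]1[n:6][n:4][cH:5][n:3][n:1]1.CC(=O)N(C)[C:9](C)=[CH2:11]>>CC(=O)N(C)[C@:9]1(C)[C@@:7]2(C)[N:6]=[N:4][C@H:5]([N:3]=[N:1]2)[CH2:11]1`. The ring `C[c:7]1[n:6][n:4][cH:5][n:3][n:1]1` carries a methyl group on C7 and a hydrogen on C5. The alkene `[CH2:11]=[C:9](C)N(C)C(C)=O` has a bare methylene end, C11, while C9 bears a methyl group and the acetyl(methyl)amino group, bonded through its nitrogen. The methyl member uses `[CH2:11]=[C:9](C)C` instead, with two methyl groups on C9. Two bonds form, C7-C9 and C5-C11. The group that varies therefore sits directly on a reacting atom.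

The forecaster reasoned that the barrier would be set chiefly by how strongly the alkene could push electron density into the ring. It thought the two methyl groups on C9 would donate only weakly. The forecaster argued that the nitrogen on C9 would still donate to the double bond though the acetyl group would pull on its lone pair. The forecaster expected the acetyl(methyl)amino member to have the lower barrier by a gap that the tempered nitrogen would limit.

The level is ωB97M-V/def2-TZVP//B3LYP-D3(BJ)/def2-SVP in the gas phase and the energies are given in electronic energy, unless something else is named; a barrier is counted from the separated molecules. The blind forecast that the acetyl(methyl)amino member would have the lower barrier does not hold: the barrier in electronic energy above the separated molecules at ωB97M-V/def2-TZVP//B3LYP-D3(BJ)/def2-SVP in the gas phase for the acetyl(methyl)amino member, 18.0 kcal/mol, is higher than that for the methyl member, 15.4 kcal/mol. As for the size of the gap, the blind forecast of 4.0 kcal/mol for the gap by which the acetyl(methyl)amino member would lie below the other, both barriers taken in electronic energy above the separated molecules at ωB97M-V/def2-TZVP//B3LYP-D3(BJ)/def2-SVP in the gas phase, came out 6.6 kcal/mol too large. In the calculation, the barrier in electronic energy above the separated molecules at ωB97M-V/def2-TZVP//B3LYP-D3(BJ)/def2-SVP in the gas phase of the acetyl(methyl)amino member lies 2.6 kcal/mol above that of the methyl member. For comparison, the barrier in electronic energy above the separated molecules at B3LYP-D3(BJ)/def2-SVP in the gas phase for the methyl member, 10.6 kcal/mol, and that for the acetyl(methyl)amino member, 10.2 kcal/mol, are about the same.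

Now the transition states, with one convention: by bond order is meant the Wiberg bond order in the IAO basis, by charge the IAO charge, at B3LYP-D3(BJ)/def2-SVP. The varied group sits on C9. The bond to ask about now is C7-C9. The share of its change in bond order that C7-C9 has made at the transition state of the methyl member, 29%, is larger than that at the transition state of the acetyl(methyl)amino member, 18%. Then comes C5-C11, at the methylene end. The share of its change in bond order that C5-C11 has made at the transition state of the methyl member, 47%, is smaller than that at the transition state of the acetyl(methyl)amino member, 56%. Within each member, the two bonds compare directly. At the transition state of the methyl member, C5-C11 is further along than C7-C9. Likewise, C5-C11 is further along than C7-C9 at the transition state of the acetyl(methyl)amino member. On the position along the path, the transition state is early in both members.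

For the acetyl(methyl)amino member the step ends at `CC(=O)N(C)[C@@]1(C)C[C@H]2N=N[C@]1(C)N=N2`, and for the methyl member at `CC1(C)C[C@H]2N=N[C@]1(C)N=N2`. Comparing these ends, the reaction energy in electronic energy between the separate, relaxed molecules of the two sides at ωB97M-V/def2-TZVP//B3LYP-D3(BJ)/def2-SVP in the gas phase for the methyl member, -23.6 kcal/mol, is lower than that for the acetyl(methyl)amino member, -16.8 kcal/mol.

Back at the transition states, the charges on the reacting carbons remain to be read. Start at the carbon that carries the group. The charge on C9 at the transition state of the acetyl(methyl)amino member, 0.17 e, is more positive than that at the transition state of the methyl member, 0.07 e. Across the ring, the charge on C5 at the transition state of the methyl member, 0.06 e, and that at the transition state of the acetyl(methyl)amino member, 0.07 e, are about the same. At the methylene end, the charge on C11 at the transition state of the methyl member, -0.27 e, is more positive than that at the transition state of the acetyl(methyl)amino member, -0.32 e.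

Which charge on C11 goes with the lower barrier in this pair?

In this pair the lower barrier in electronic energy above the separated molecules at ωB97M-V/def2-TZVP//B3LYP-D3(BJ)/def2-SVP in the gas phase goes with the less negative charge on C11 at the transition state.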